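How high is the barrier of the step `O=[CH:7][CH:4]1CCC1>>[H][H].O=[C:7]=[C:4]1CCC1`, and how far does its value differ from one level of theory to another?

H7-H4 forms, while C7-H7 and C4-H4 break, and C7-C4 rises to a double bond. C7 carries the oxygen and H7. C4 carries H4 and belongs to a ring of four carbon atoms, and that ring stands on the product side as well. Two hydrogens on neighbouring carbons thus leave as one molecule, and the oxygen stays on C7. At the saddle point the reacting atoms H7, H4, C4 and C7 form a ring of four atoms.

The saddle point and the minima on both sides were optimised at B3LYP-D3(BJ)/def2-SVP, and every other level here is a single point on those geometries. What barrier does the geometry's own level give? What do the two single points give? How large is the reaction energy at each level, and what separates each level from the geometry's own?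

Throughout, barriers are counted from the minimum at the reactant end of the path; unless something else is named they are given in electronic energy, in the gas phase, at B3LYP-D3(BJ)/def2-SVP. For the geometry's own level the calculation gives an 80.9 kcal/mol barrier in electronic energy above the minimum at the reactant end of the path at B3LYP-D3(BJ)/def2-SVP in the gas phase. The first single point brings an 80.8 kcal/mol barrier in electronic energy above the minimum at the reactant end of the path at B3LYP/def2-SVP//B3LYP-D3(BJ)/def2-SVP in the gas phase. A second single point on those structures, with another functional and another basis set, brings an 83.7 kcal/mol barrier in electronic energy above the minimum at the reactant end of the path at ωB97M-V/def2-TZVP//B3LYP-D3(BJ)/def2-SVP in the gas phase.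

Now the two ends of the path, taken in the same order. The geometry's own level yields a reaction energy of 37.0 kcal/mol in electronic energy between the minima at the two ends of the path at B3LYP-D3(BJ)/def2-SVP in the gas phase. The first single point yields a reaction energy of 36.1 kcal/mol in electronic energy between the minima at the two ends of the path at B3LYP/def2-SVP//B3LYP-D3(BJ)/def2-SVP in the gas phase. The second yields a reaction energy of 38.1 kcal/mol in electronic energy between the minima at the two ends of the path at ωB97M-V/def2-TZVP//B3LYP-D3(BJ)/def2-SVP in the gas phase.

What remains is the shift of each barrier, beginning with the dispersion term. At B3LYP-D3(BJ)/def2-SVP, in electronic energy, the D3(BJ) dispersion term moves the barrier, counted from the minimum at the reactant end of the path, by 0.2 kcal/mol, which counts as about the same. For the second single point, set against B3LYP-D3(BJ)/def2-SVP, ωB97M-V/def2-TZVP//B3LYP-D3(BJ)/def2-SVP raises the barrier, counted from the minimum at the reactant end of the path, by 2.8 kcal/mol, both in electronic energy in the gas phase.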